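The reaction as drawn: `C[CH:6]([CH:5]=[CH2:4])[CH:2](NN)[CH3:1]>>C/[CH:6]=[CH:5]\[CH3:4].NN[CH:2]=[CH2:1]`. Sorted by what happens to the bonds, this step stands with steps that start from one molecule, from two public data sets, recomputed alike, in which likewise a carbon-hydrogen bond forms, a carbon-carbon bond breaks, a carbon-hydrogen bond breaks, two carbon-carbon single bonds become double bonds and a carbon-carbon double bond becomes a single bond. The sorting looks at the changing bonds and at which of them share an atom, at nothing beyond in the molecule; the members hold up to 10 non-hydrogen atoms.

The bond to be made is C4-H1, and the bonds to be broken are H1-C1 and C6-C2. C2-C1 rises to a double bond, C5-C6 rises to a double bond, and C4-C5 drops to a single bond. The starting material `[CH2:4]=[CH:5][CH:6](C)[CH:2]([CH3:1])NN` is a hydrazine with one nitrogen bonded to C2. C2 also carries the methyl carbon C1, which holds H1, and one hydrogen of its own. Its neighbour C6 carries a methyl group, one hydrogen and a vinyl group, in which C5 is the inner carbon and C4 the methylene end. At the saddle point, C1, H1, C4, C5, C6 and C2 form a ring of six atoms. One molecule goes in and two come out. The carbon chain ends up as `C/[CH:6]=[CH:5]\[CH3:4]`, a butene drawn with its two methyl groups cis: C4 is now a methyl carbon bearing the former H1, and C5 and C6 each bear one hydrogen. The other product is `[CH2:1]=[CH:2]NN`, where C2 bears the hydrazine group and one hydrogen, and C1 is a methylene end.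

Counted from the minimum at the reactant end of the path: electronic energies, gas phase, geometries from B3LYP-D3(BJ)/def2-SVP throughout. At M06-2X/def2-TZVP this step's barrier is 54.3 kcal/mol, at ωB97M-V/def2-TZVP 56.1 kcal/mol: a move by +1.8 kcal/mol. For that change the class's median is +1.3 kcal/mol over 50 steps computed alike; eight of ten lie between -0.1 kcal/mol and +2.0 kcal/mol; this step lies inside that span. The class's median move, +1.3 kcal/mol, is smaller than the allowance, so it is the allowance that counts; for a next step of this class computed alike, add the class's median to its barrier at M06-2X/def2-TZVP and allow 1.4 kcal/mol either way for the barrier at ωB97M-V/def2-TZVP: of the steps counted, eight of ten or more bear that out. For this step the sum of 54.3 kcal/mol and the median is 55.6 kcal/mol; the barrier at ωB97M-V/def2-TZVP is 56.1 kcal/mol, 0.5 kcal/mol away, within the allowance; without the median the distance is 1.8 kcal/mol. This step is itself among the 50 steps counted.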